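`C=[N:7][CH:4](C)[CH:8](N)[O:9]C`

Bonds to make and break at C4, N7, C8 and O9 stand in this reaction: `C=[N:7][CH:4](C)[CH:8](N)[O:9]C>>C=[N:7][CH:8](N)[CH:4](C)[O:9]C`. What changes in this step is this: a carbon-nitrogen bond forms, a carbon-oxygen bond forms, a carbon-nitrogen bond breaks and a carbon-oxygen bond breaks; the class of this step holds steps that start from one molecule, taken from two public data sets and computed anew, that share one pattern of such changes with it. In the steps of one class the same bonds change and the same ones share an atom; the members have at most 10 non-hydrogen atoms.

C8-N7 and C4-O9 have to form, while C8-O9 and C4-N7 have to break. The reactant is a single open-chain molecule, with no ring and no formal charge as drawn. At its centre stand two neighbouring carbons, C4 and C8, joined by a single bond. C4 carries a methyl group, one hydrogen and N7. N7 holds a double bond to a terminal methylene carbon and a single bond to C4. C8 carries an amino group, one hydrogen and O9, and O9 is the oxygen of a methoxy group. Each of the four changing bonds has one end on C4 or C8 and the other end on N7 or O9. At the saddle point, the reacting atoms form a ring of four atoms. The product has N7 on C8 and O9 on C4: C8 now bears two nitrogens, N7 and the amino nitrogen, while C4 bears the methyl group and the methoxy oxygen.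

Both barriers are electronic energies in the gas phase, counted from the minimum at the reactant end of the path, on geometries from B3LYP-D3(BJ)/def2-SVP. 87.4 kcal/mol at M06-2X/def2-TZVP, 84.3 kcal/mol at ωB97M-V/def2-TZVP: this step's barrier moves by -3.1 kcal/mol between the two. That move has a median of -2.1 kcal/mol in its class (107 steps computed alike) and runs from -3.6 kcal/mol to -0.8 kcal/mol in eight of ten: this step lies inside that span. For a next step of this class computed alike, add the class's median to its barrier at M06-2X/def2-TZVP and allow 1.5 kcal/mol either way for the barrier at ωB97M-V/def2-TZVP: eight of ten or more of the counted steps lay inside. Taken as it is, this step's barrier at M06-2X/def2-TZVP misses the one at ωB97M-V/def2-TZVP by 3.1 kcal/mol; adding the median gives 85.3 kcal/mol and leaves 1.0 kcal/mol: within the allowance. This step belongs to the 107 steps counted.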